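In `C[N:3]([SiH3:2])[C:6](c1cc(F)cc(F)c1)=[O:8]>>C/[N:3]=[C:6](\c1cc(F)cc(F)c1)[O:8][SiH3:2]`, Si2-O8 forms. Si2-N3 breaks. As drawn, from left to right, this step is a 1,3-shift of a silyl group from nitrogen to oxygen. The reactant is a tertiary amide with silicon on its nitrogen. N3 carries three groups: a methyl group, the silyl group through Si2, and the carbonyl carbon C6. C6 is double-bonded to O8 and carries a benzene ring as its third substituent. That ring has two fluorine atoms, each meta to the ring carbon joined to C6, and hydrogen on the three remaining free positions. Si2 bears three hydrogens beside its bond to N3. The drawing also shifts the double bond within the amide unit: N3-C6 rises to a double bond and C6-O8 drops to a single bond. The product is a silyl imidate: O8 now bears the silyl group and links it to C6, and N3 is left with the methyl group and its double bond to C6. The geometries come from B3LYP-D3(BJ)/def2-SVP; the barriers, electronic energies in the gas phase, count from the reactant at its lowest located minimum. This step's barrier reads 12.2 kcal/mol at B3LYP-D3(BJ)/def2-SVP and 11.7 kcal/mol at B3LYP-D3(BJ)/def2-TZVP, a move by -0.5 kcal/mol. Of its class 185 steps are computed alike: for them that move has a median of -0.5 kcal/mol, and eight of ten lie between -0.9 kcal/mol and -0.2 kcal/mol: this step lies inside that span. Take the barrier at B3LYP-D3(BJ)/def2-SVP of a next step computed alike and add the median of its class; the barrier at B3LYP-D3(BJ)/def2-TZVP should lie within 0.4 kcal/mol of that: in the class itself that held for eight of ten or more of the steps. If nothing is added, this step's barrier at B3LYP-D3(BJ)/def2-SVP is 0.5 kcal/mol off the one at B3LYP-D3(BJ)/def2-TZVP; adding the median gives 11.7 kcal/mol and leaves 0.0 kcal/mol: within the allowance. The 185 steps counted include this step.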